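A first look at `O=[N+]([O-])/[CH:4]=[CH:5]/[CH:9]=[CH2:2].Fc1c(F)c(F)c(C[CH:7]=[O:6])c(F)c1F>>O=[N+]([O-])[C@@H:4]1[CH:5]=[CH:9][CH2:2][C@@H:7](Cc2c(F)c(F)c(F)c(F)c2F)[O:6]1` falls on the nitro group at C4. The forecaster reasoned that this group would drain electron density from the whole diene and would leave it a poor donor. The step drawn here, read from left to right, is a hetero-Diels-Alder reaction of a diene with a heterodienophile. Partner A is `[CH2:2]=[CH:9]/[CH:5]=[CH:4]/[N+](=O)[O-]`, which bears C2, C4, C5 and C9, and partner B is `[O:6]=[CH:7]Cc1c(F)c(F)c(F)c(F)c1F`, which bears O6 and C7. C2, C9, C5 and C4 make up the four-carbon chain of partner A, and C7 and O6 are the carbonyl carbon and oxygen of partner B. C7 carries the pentafluorobenzyl group through a methylene link. C2-C7 and C4-O6 form, and a six-membered ring closes through O6. C5-C9 rises to a double bond, and C2-C9, C4-C5 and C7-O6 drop to single bonds.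

The forecaster judged the aldehyde carbonyl to be a polarized acceptor itself, with a nucleophilic oxygen and an electrophilic carbon. It reasoned that the two partners would match poorly as donor and acceptor. The reaction would then have to rely on weak complementary contacts, the oxygen lone pair toward C4 and C2 toward C7. The forecaster thought that the pentafluorobenzyl group would pull further density from the carbonyl and would help the carbon end of the interaction. It concluded that neither pairing would be strongly favored. The forecaster expected C2-C7 to be more advanced than C4-O6 because the frontier orbital coefficients should be largest at C2 and C7. The forecaster pictured the transition state roughly midway between reactants and product, with neither bond advanced a great deal. The poor match, the lost conjugation of the nitro group and the absence of any activation of the carbonyl should all add to the barrier.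

Throughout, the setting, unless another is named: electronic energy, ωB97M-V/def2-TZVP//B3LYP-D3(BJ)/def2-SVP, the gas phase, with a barrier measured from the separated molecules. The path computed for this step runs through the exo saddle point, though the endo one is lower in energy. The frontier orbitals of the separate molecules are the natural place to begin, with the HOMO of partner A at -7.6 eV at B3LYP-D3(BJ)/def2-SVP and the LUMO of partner A at -2.9 eV at B3LYP-D3(BJ)/def2-SVP. Opposite them stand the HOMO of partner B at -7.3 eV at B3LYP-D3(BJ)/def2-SVP and the LUMO of partner B at -1.2 eV at B3LYP-D3(BJ)/def2-SVP. The gap from the HOMO of partner A to the LUMO of partner B at B3LYP-D3(BJ)/def2-SVP, 6.4 eV, is larger than the gap from the HOMO of partner B to the LUMO of partner A at B3LYP-D3(BJ)/def2-SVP, 4.3 eV.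

How far apart are the reacting atoms at the saddle point? The optimised structure has a C2-C7 distance of 2.03 Å at the transition state. The forecast of 2.05 Å for C2-C7 is 0.02 Å longer than the calculated value and counts as a hit. The oxygen contact of the same structure comes to a C4-O6 distance of 1.98 Å. The forecast of 2.45 Å for C4-O6 is 0.47 Å longer than the calculated value. The product end of the path has a C2-C7 distance of 1.54 Å at the product end of the path and a C4-O6 distance of 1.40 Å.

How far have the bonds come in electronic terms? By bond order is meant the Wiberg bond order in the IAO basis, by charge the IAO charge, at B3LYP-D3(BJ)/def2-SVP. The two new contacts show a C2-C7 bond order of 0.49 at the transition state and a C4-O6 bond order of 0.38. The chain of partner A shows a C9-C5 bond order of 1.44, a C2-C9 bond order of 1.40 and a C5-C4 bond order of 1.41. The carbonyl of partner B shows a C7-O6 bond order of 1.41. C2-C7 has covered 50% of the way to its product bond order, and C4-O6 has covered 39% of the way to its product bond order. On average the two forming bonds stand at 44% of their change in bond order, and the structure has a synchronicity of 0.88 at the transition state. The blind forecast that the transition state would be central holds: the transition state is central. The path has a single stage.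

What does it cost to bring the two molecules into their transition-state shapes? The electronic distortion energy of partner B at B3LYP-D3(BJ)/def2-SVP in the gas phase, 16.5 kcal/mol, is smaller than that of partner A, 28.7 kcal/mol. Set against this stands an electronic interaction energy of -24.2 kcal/mol between the two distorted partners at the transition state at B3LYP-D3(BJ)/def2-SVP in the gas phase. The step as a whole comes to a -33.4 kcal/mol reaction energy between the separate, relaxed molecules of the two sides, in electronic energy at ωB97M-V/def2-TZVP//B3LYP-D3(BJ)/def2-SVP in the gas phase.

How high is the climb? One figure for it is a barrier of 20.9 kcal/mol above the separated molecules, in electronic energy at B3LYP-D3(BJ)/def2-SVP in the gas phase. The figure for the setting named above is a barrier of 27.4 kcal/mol above the separated molecules, in electronic energy at ωB97M-V/def2-TZVP//B3LYP-D3(BJ)/def2-SVP in the gas phase. The blind forecast of 29.0 kcal/mol for the barrier in electronic energy above the separated molecules at ωB97M-V/def2-TZVP//B3LYP-D3(BJ)/def2-SVP in the gas phase lies 1.6 kcal/mol over the calculated value and counts as a hit.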